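`[Pd+:1](<-[P:5](C1CCCCC1)(C1CCCCC1)C1CCCCC1)(<-[OH:4][B-:6](O)([c:3]1cccs1)O)[c:2]1c(-c2cc(c3c(c2)CC(=O)N3)C)c(cnc1)OC(F)F`

Two aryl groups meet in this step: a pyridyl ring bound to Pd1 through C2, and a thienyl ring bound to B6 through C3. You asked what happens to them, and here is the step: `[Pd+:1](<-[P:5](C1CCCCC1)(C1CCCCC1)C1CCCCC1)(<-[OH:4][B-:6](O)([c:3]1cccs1)O)[c:2]1c(-c2cc(c3c(c2)CC(=O)N3)C)c(cnc1)OC(F)F>>[Pd:1]([c:3]1cccs1)(<-[OH:4][B:6](O)O)(<-[P:5](C1CCCCC1)(C1CCCCC1)C1CCCCC1)[c:2]1cncc(c1-c1cc2c(c(c1)C)NC(C2)=O)OC(F)F`

What happens here is an aryl transfer from boron to palladium (a transmetalation). Pd1-C3 forms and C3-B6 breaks. Both energies and geometries stem from a neural network potential named OrbMol v2. The drawing leaves it out, but C3 bridges B6 and Pd1 from the start. The phosphine is tricyclohexylphosphine, bound through P5. Pd1 also holds O4, a hydroxyl oxygen bonded to B6, and B6 carries two further hydroxyl groups. On the pyridyl ring, the carbon next to C2 bears a fused bicyclic lactam group, and the carbon after that bears a difluoromethoxy group.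

A forecaster saw the drawing alone and placed the pyridyl ring roughly upright against the coordination plane, held there by its large flanking group and clear of the incoming thienyl. The tetrahedral borate looked to the forecaster like an excellent carbon donor, and C3, electron-rich and already leaning on Pd1 through its pi face, seemed to need little reorganisation. The forecaster pictured a shift around the ring of Pd1, O4, B6 and C3, with B6 turning trigonal and the thienyl ring rotating to stand upright as C3 moved over. Cancelling the borate charge against the cationic metal seemed strongly rewarded in the gas phase, which pointed to a low barrier and an early-to-middle saddle point. There, the forecaster reasoned, the bond from Pd1 to C3 was already fairly short, while C3-B6 was stretched only part of the way. The product held neutral boric acid only weakly through O4, across from the strongly donating C2, and C3 sat poorly across from P5, and the forecaster took both as capping the gain. Even so, a real metal-carbon bond made the step look clearly downhill.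

Here is what the calculation found. Only this step of the coupling was computed, starting from the bound boronate. At the transition state the four atoms on Pd1 pair off, C3 across from P5 and O4 across from C2. Pd1-C3 passes from 2.37 Å in the form it leaves to 2.15 Å at the saddle and to 2.05 Å in the form it reaches. The guess of 2.24 Å for the forming bond at the saddle point was 0.09 Å too long. C3-B6 is 1.66 Å in the form it leaves and 2.05 Å in the transition structure. On the breaking bond at the transition state the forecaster offered 1.90 Å, which is 0.15 Å too short. The angle C2-Pd1-C3 is 101° in the form it leaves, 89° in the transition structure and 86° in the form it reaches. The angle C2-Pd1-O4 runs from 169° through 168° in the transition state to 175°. Pd1-O4 is 2.14 Å in the form it leaves and 2.18 Å at the saddle. At the transition state B6-O4 reads 1.46 Å; it is 1.54 Å in the form it leaves and 1.40 Å in the form it reaches. The potential was built to copy ωB97M-V/def2-TZVPD. Now the energies.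

Barriers start from the first minimum, in gas-phase electronic energy, if nothing else is said. The path crosses a saddle point 10.2 kcal/mol above the start in electronic energy, with a barrier of 8.4 kcal/mol in free energy at 298 K, Grimme's treatment of low modes. A single starting conformer stands behind the barrier. The guess for the barrier in electronic energy, 10.0 kcal/mol, was 0.2 kcal/mol too low. The end lies 2.2 kcal/mol below the start in electronic energy. The free energy of the step at 298 K comes to -5.1 kcal/mol. The path also carries a return barrier of 12.4 kcal/mol in electronic energy. The guess for the end minus the start in electronic energy, -18.0 kcal/mol, came out 15.8 kcal/mol too low.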